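`CC(C)[C:6]([C:1](C)=[O:8])=[C:9]=[O:2].[CH:7]#[CH:5]>>CC(C)[c:6]1[c:1](C)[o:8][cH:7][cH:5][c:9]1=[O:2]`

`C[C:1](=[O:8])[C:6](C(F)(F)F)=[C:9]=[O:2].[CH:7]#[CH:5]>>C[c:1]1[o:8][cH:7][cH:5][c:9](=[O:2])[c:6]1C(F)(F)F`

Each of the two reactions drawn here, read from left to right, is a [4+2] cycloaddition of an alpha-oxoketene with an alkyne to a 4H-pyran-4-one.

Note to self: one group is swapped, the substituent on C6, which is isopropyl in the isopropyl member and trifluoromethyl in the trifluoromethyl member. The rest of the drawing is identical in both reactions. Each ketene partner carries an acetyl group and a ketene unit on C6. C1 is the acetyl carbon, double-bonded to O8 and bearing a methyl group. C9 is the ketene carbon, double-bonded to C6 and to O2. The other molecule is acetylene, with C7 and C5 joined by a triple bond. Two new bonds form: O8-C7 and C9-C5. No bond breaks outright. C1-C6 rises to a double bond, O8-C1 drops to a single bond, C6-C9 drops to a single bond, and C7-C5 drops to a double bond. The swapped group is attached to C6, and C6 forms no new bond. C6 stands directly next to C9, one end of a forming bond, and next to C1. Each product is a six-membered ring of O8, C7, C5, C9, C6 and C1, with O2 on the ring carbon C9, a methyl group on C1 and the swapped group on C6.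

One set of geometries, from B3LYP-D3(BJ)/def2-SVP, serves both levels; every barrier below is an electronic energy in the gas phase; the two barriers have the same kind of zero: the separated molecules; no lower barrier is named where the two lie within 1.0 kcal/mol.

The isopropyl member's barrier stands at 18.7 kcal/mol and the trifluoromethyl member's at 15.1 kcal/mol at B3LYP-D3(BJ)/def2-SVP, a gap of 3.6 kcal/mol with the trifluoromethyl member as the lower.

For the isopropyl member the barrier at B3LYP-D3(BJ)/def2-TZVP is 22.2 kcal/mol, for the trifluoromethyl member it is 18.4 kcal/mol, a gap of 3.8 kcal/mol with the trifluoromethyl member as the lower.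

Set against B3LYP-D3(BJ)/def2-SVP, B3LYP-D3(BJ)/def2-TZVP moves the isopropyl member's barrier by +3.5 kcal/mol and the trifluoromethyl member's by +3.3 kcal/mol; with its sign, as the trifluoromethyl member's barrier less the isopropyl member's, the gap reads -3.6 kcal/mol and then -3.8 kcal/mol: a move of 0.2 kcal/mol.

Over 299 counted pairs, made of 216 reactions of this class, the sizes of the moves have these medians: 3.6 kcal/mol for a barrier, 0.3 kcal/mol for a gap; for eight of ten gaps the move is 0.6 kcal/mol or less; counted over the 196 pairs whose gap is called at B3LYP-D3(BJ)/def2-SVP: the same order at B3LYP-D3(BJ)/def2-TZVP in 179, the other order in none, too close to call in 17; this pair is one of those counted.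

Turning to a further pair of the class, what the gap is at B3LYP-D3(BJ)/def2-SVP serves as the estimate at B3LYP-D3(BJ)/def2-TZVP, and eight of ten stay within 0.6 kcal/mol of that; a barrier by itself moves by 3.6 kcal/mol in the median, at least twice as far as a gap (0.3 kcal/mol); the 0.6 kcal/mol comes from the spread of the gaps' moves and says nothing of the error of either level.

This pair's gap moves by 0.2 kcal/mol, within the allowance of 0.6 kcal/mol; the order of the two holds, with the trifluoromethyl member the lower at B3LYP-D3(BJ)/def2-SVP as at B3LYP-D3(BJ)/def2-TZVP.

How often such an estimate holds was counted on some computed cases of the class; for further cases it may hold less often.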